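What sits on the reacting atoms of `CO[C@:3]1(C2OCCO2)[CH:6]=[CH:8][C:5]1=O`? C3 carries a methoxy group and a dioxolane ring, attached through the ring carbon between its two oxygens. C5, bonded to C3, is a carbonyl carbon, and C6 and C8 each bear one hydrogen.

What does the whole reaction look like as drawn? It is `CO[C@:3]1(C2OCCO2)[CH:6]=[CH:8][C:5]1=O>>CO/[C:3](C1OCCO1)=[CH:6]\[CH:8]=[C:5]=O`.

As drawn, from left to right, this step is an electrocyclic ring opening of a cyclobutenone to a vinylketene.

What is each molecule? On the left stands the cyclobutenone, with C5 as its ketone carbon and C3 as its stereocentre. On the right stands the vinylketene, a chain that ends in the ketene unit of C5 and its oxygen, with the methoxy group and the dioxolane ring on the alkene carbon C3.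

Which bonds change? C5-C3 breaks, and that opens the ring. C6-C3 rises to a double bond. C5-C8 rises to a double bond as well. C8-C6 drops to a single bond.

How is the new alkene drawn? The methoxy group and C8 stand on the same side of C6-C3.

By reaction energy is meant the difference between the reactant and the product, each at its lowest located minimum; electronic energies in the gas phase are used throughout; the two levels differ in how the energy is computed, not in the structures: the geometries are those of B3LYP-D3(BJ)/def2-SVP.

For this step the calculation gives a reaction energy of -9.7 kcal/mol at B3LYP-D3(BJ)/def2-SVP and of -6.0 kcal/mol at ωB97M-V/def2-TZVP, a shift of +3.7 kcal/mol.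

Over 919 counted steps of this class, the median shift is +2.6 kcal/mol, with eight of ten between +1.2 kcal/mol and +4.1 kcal/mol; this step, one of those counted, lies inside that span.

For a further step in this class, the estimate of the reaction energy at ωB97M-V/def2-TZVP is the value at B3LYP-D3(BJ)/def2-SVP plus 2.6 kcal/mol, allowing 1.5 kcal/mol (how far that span reaches from its median); that margin is on the change of level alone.

This step by the rule: -9.7 kcal/mol plus 2.6 kcal/mol comes to -7.1 kcal/mol, where ωB97M-V/def2-TZVP gives -6.0 kcal/mol; the two values lie 1.1 kcal/mol apart, inside the margin.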